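Look at the step as drawn: `C[N-:8][N+:7]#[C:4]C(F)(F)F.CCC/[CH:9]=[CH:5]\C>>CCC[C@@H:9]1[C:4](C(F)(F)F)=[N:7][N:8](C)[C@@H:5]1C`. What sits on the reacting atoms? C4 carries the trifluoromethyl group, and its neighbour N7 bears the formal positive charge. N8 carries a methyl group and the formal negative charge. On the alkene, C9 carries a propyl chain and C5 a methyl group, and each of these two carbons also keeps one hydrogen.

The step drawn here, read from left to right, is a 1,3-dipolar cycloaddition of a nitrile imine to an alkene. Which bonds must form? Two: C4-C9 and N8-C5. C4-N7 is drawn triple on the left and double on the right, and C9-C5 is drawn double on the left and single on the right. At the saddle point the reacting atoms form a ring of five atoms.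

The saddle point and the minima on both sides were optimised at B3LYP-D3(BJ)/def2-SVP, and every other level you meet today is a single point on those geometries. So you have two questions. How high is this barrier? And how far does that number differ from level to level?

Let us fix the convention: energies are given in electronic energy at B3LYP-D3(BJ)/def2-SVP in the gas phase and a barrier is counted from the separated molecules, unless something else is named.

Take the shifts now, and start with the basis set, keeping the functional: going from B3LYP-D3(BJ)/def2-SVP to B3LYP-D3(BJ)/def2-TZVP//B3LYP-D3(BJ)/def2-SVP, in electronic energy in the gas phase, raises the barrier, counted from the separated molecules, by 3.9 kcal/mol. Next, keep the basis set and change the functional: going from B3LYP-D3(BJ)/def2-SVP to PBE0-D3(BJ)/def2-SVP//B3LYP-D3(BJ)/def2-SVP, in electronic energy in the gas phase, moves the barrier, counted from the separated molecules, by 0.4 kcal/mol: the two values count as about the same. Now change both: going from B3LYP-D3(BJ)/def2-SVP to M06-2X/6-31G(d)//B3LYP-D3(BJ)/def2-SVP, in electronic energy in the gas phase, raises the barrier, counted from the separated molecules, by 3.0 kcal/mol.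

What are the barriers themselves? Your starting point is a barrier of 2.2 kcal/mol in electronic energy above the separated molecules at B3LYP-D3(BJ)/def2-SVP in the gas phase. With the other basis set, the calculation has a barrier of 6.1 kcal/mol in electronic energy above the separated molecules at B3LYP-D3(BJ)/def2-TZVP//B3LYP-D3(BJ)/def2-SVP in the gas phase. With the other functional, you read a barrier of 2.6 kcal/mol in electronic energy above the separated molecules at PBE0-D3(BJ)/def2-SVP//B3LYP-D3(BJ)/def2-SVP in the gas phase. With both changed, the saddle point stands at a barrier of 5.2 kcal/mol in electronic energy above the separated molecules at M06-2X/6-31G(d)//B3LYP-D3(BJ)/def2-SVP in the gas phase.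

What about the two ends of the step, the separate molecules and the ring product? Take the levels in the same order. You begin with a reaction energy of -70.0 kcal/mol in electronic energy between the separate, relaxed molecules of the two sides at B3LYP-D3(BJ)/def2-SVP in the gas phase. Then comes a reaction energy of -61.2 kcal/mol in electronic energy between the separate, relaxed molecules of the two sides at B3LYP-D3(BJ)/def2-TZVP//B3LYP-D3(BJ)/def2-SVP in the gas phase. Next you have a reaction energy of -79.0 kcal/mol in electronic energy between the separate, relaxed molecules of the two sides at PBE0-D3(BJ)/def2-SVP//B3LYP-D3(BJ)/def2-SVP in the gas phase. Last stands a reaction energy of -78.7 kcal/mol in electronic energy between the separate, relaxed molecules of the two sides at M06-2X/6-31G(d)//B3LYP-D3(BJ)/def2-SVP in the gas phase. Outside that comparison, ωB97M-V/def2-TZVP, which benchmarks usually find more accurate, gives this step a reaction energy of -74.3 kcal/mol on the same geometries. ωB97M-V/def2-TZVP also gives this step a barrier of 7.5 kcal/mol, though there it is not clearly the better level.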